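The forecaster's first thought on seeing the two structures was that one of them should be a very reactive species. Note to self, here is the step as drawn: `C[N+:9](=[CH2:1])[CH2-:4].Clc1ccc([C:6]#[CH:5])cc1>>C[N:9]1[CH2:1][CH:5]=[C:6](c2ccc(Cl)cc2)[CH2:4]1`. As drawn, from left to right, this step is a 1,3-dipolar cycloaddition of an azomethine ylide to an alkyne. Partner A is `[CH2:1]=[N+:9]([CH2-:4])C`, which bears C1, C4 and N9, and partner B is `[CH:5]#[C:6]c1ccc(Cl)cc1`, which bears C5 and C6.

Reading the drawing slowly: N9 carries a methyl group and two methylene ends, C1 and C4, with the positive charge on N9 and the negative charge on C4. Partner B is a terminal alkyne: C5 bears a hydrogen, and C6 bears the aryl ring with its chlorine. C1-C5 and C4-C6 form, and these two new bonds close a five-membered ring made of N9, C1, C5, C6 and C4. C1-N9 drops to a single bond. C5-C6 drops to a double bond inside the new ring. The methyl group stays on N9 and the aryl ring stays on C6, both outside the ring.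

The forecaster reasoned that a partner A with no stabilizing substituent on either end would react easily and strongly downhill. It concluded that the transition state should come early on the path, with both forming bonds still long and the alkyne only mildly bent. The forecaster argued that the unsubstituted C5 would be the easier carbon to attack. It expected C1-C5 to be noticeably shorter than C4-C6 at the transition state, with both well beyond a full single bond. The forecaster thought the reactivity of partner A would keep the barrier down. It also expected the barrier to sit somewhat above the lowest values, since the triple bond would have to bend and the aryl group would add to the cost.

Now the calculation, in three passes: distances, then bonding, then energy. For scale, the new ring in the calculation has C1-C5 measuring 1.50 Å at the product end of the path and C4-C6 measuring 1.51 Å. Going back along the path, the optimised structure has C1-C5 measuring 2.47 Å at the transition state. The forecast of 2.25 Å for C1-C5 was 0.22 Å too short. In the same structure the other new contact is C4-C6 measuring 2.66 Å. On that contact, the forecast of 2.50 Å for C4-C6 was 0.16 Å too short.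

How far has the bonding changed at that point? Bond orders are Wiberg bond orders in the IAO basis and charges are IAO charges, at B3LYP-D3(BJ)/def2-SVP. The two forming bonds appear as C1-C5 with a bond order of 0.21 at the transition state and C4-C6 with a bond order of 0.14. On partner B the calculation has C5-C6 with a bond order of 2.62. On partner A it has C1-N9 with a bond order of 1.33 and N9-C4 with a bond order of 1.39. Measured against the whole change from one end of the path to the other, C1-C5 stands at 18% of its change in bond order, and C4-C6 stands at 12% of its change in bond order. On average the two forming bonds stand at 15% of their change in bond order. The blind forecast that the transition state would be early holds: this is an early transition state. Along the path the bonds change in one stage.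

Charge is worth a line too. Between the two partners, partner A has given up 0.17 e of charge at the transition state, and partner B has taken up 0.17 e of charge at the transition state. For the first methylene end, the calculation has C1 with a charge of -0.38 e at the reactant end of the path and C1 with a charge of -0.31 e at the transition state. For the second end, the same comparison sets C4 with a charge of -0.36 e at the reactant end of the path beside C4 with a charge of -0.30 e at the transition state.

Last pass: what does all this cost? Unless something else is named, barriers are counted from the separated molecules and given in electronic energy, in the gas phase, at ωB97X-D/def2-TZVP//B3LYP-D3(BJ)/def2-SVP. For the whole step the calculation has a reaction energy that comes to -87.4 kcal/mol between the separate, relaxed molecules of the two sides, in electronic energy at ωB97X-D/def2-TZVP//B3LYP-D3(BJ)/def2-SVP in the gas phase. The climb itself is a barrier that comes to 4.0 kcal/mol above the complex of the two partners, in electronic energy at ωB97X-D/def2-TZVP//B3LYP-D3(BJ)/def2-SVP in the gas phase. From the other starting point the step has a barrier that comes to 0.0 kcal/mol above the separated molecules, in electronic energy at ωB97X-D/def2-TZVP//B3LYP-D3(BJ)/def2-SVP in the gas phase. The blind forecast of 9.0 kcal/mol for the barrier in electronic energy above the separated molecules at ωB97X-D/def2-TZVP//B3LYP-D3(BJ)/def2-SVP in the gas phase was 9.0 kcal/mol too high.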